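The step under discussion is `c1ccc([C:7]#[N+:3][S-:2])cc1.c1coc([CH:9]=[CH2:5])n1>>c1ccc([C:7]2=[N:3][S:2][CH2:5][C@H:9]2c2ncco2)cc1`. On the left, a phenyl ring sits on C7, which is triply bonded to N3. N3 carries S2 at the end of the chain, with a formal positive charge on N3 and a formal negative charge on S2. In the second molecule, an oxazole ring, attached through the ring carbon between oxygen and nitrogen, sits on C9, and C9 is double-bonded to the terminal methylene carbon C5. On the right, C7-C9 and S2-C5 are new bonds, and a five-membered ring closes through C7, N3, S2, C5 and C9. C7-N3 drops to a double bond, and C9-C5 drops to a single bond. The phenyl ring stays on C7, and the oxazole ring stays on C9.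

The step drawn here, read from left to right, is a 1,3-dipolar cycloaddition of a nitrile sulfide to an alkene.

From the structures one would expect this dipole to be high in energy and poorly stabilised. The forecaster reasoned that this should keep the barrier down. It argued that conjugation of the phenyl ring with the dipole and of the oxazole ring with the alkene would exact a small price at the transition state. It judged that joining C9 to the carbon end C7 would be the less favourable pairing and should push the barrier up. For the overall change, the forecaster reasoned that two new single bonds in place of two pi bonds should make the reaction energy negative. It thought that lost conjugation in the alkene and the cost of closing the ring would offset only part of that gain.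

How high, then, does the saddle point stand? Energies are given in electronic energy at ωB97M-V/def2-TZVP//B3LYP-D3(BJ)/def2-SVP in the gas phase and a barrier is counted from the separated molecules, unless something else is named. The calculation gives a barrier of 6.9 kcal/mol above the separated molecules, in electronic energy at ωB97M-V/def2-TZVP//B3LYP-D3(BJ)/def2-SVP in the gas phase. The blind forecast of 12.0 kcal/mol for the barrier in electronic energy above the separated molecules at ωB97M-V/def2-TZVP//B3LYP-D3(BJ)/def2-SVP in the gas phase lies 5.1 kcal/mol over the calculated value.

The same saddle point can also be quoted at other levels. Level after level on the same structures (the saddle point and the minima on both sides, from B3LYP-D3(BJ)/def2-SVP), the barrier in electronic energy above the separated molecules in the gas phase reads 2.7 kcal/mol at B3LYP-D3(BJ)/def2-SVP, 12.8 kcal/mol at B3LYP/6-31G(d), 3.2 kcal/mol at B3LYP-D3(BJ)/6-31G(d), 9.0 kcal/mol at M06-2X/def2-TZVP and 6.9 kcal/mol at ωB97M-V/def2-TZVP. Against the geometry's own level, going from B3LYP-D3(BJ)/def2-SVP to B3LYP/6-31G(d)//B3LYP-D3(BJ)/def2-SVP, in electronic energy in the gas phase, raises the barrier, counted from the separated molecules, by 10.1 kcal/mol. In the second comparison, going from B3LYP-D3(BJ)/def2-SVP to B3LYP-D3(BJ)/6-31G(d)//B3LYP-D3(BJ)/def2-SVP, in electronic energy in the gas phase, moves the barrier, counted from the separated molecules, by 0.5 kcal/mol: the two values count as about the same. In the third, going from B3LYP-D3(BJ)/def2-SVP to M06-2X/def2-TZVP//B3LYP-D3(BJ)/def2-SVP, in electronic energy in the gas phase, raises the barrier, counted from the separated molecules, by 6.3 kcal/mol.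

The path leads on to the ring product. The step ends with a reaction energy of -41.4 kcal/mol between the minima at the two ends of the path, in electronic energy at ωB97M-V/def2-TZVP//B3LYP-D3(BJ)/def2-SVP in the gas phase. The same path also shows a reaction energy of -30.1 kcal/mol between the minima at the two ends of the path, in electronic energy at B3LYP-D3(BJ)/def2-SVP in the gas phase. The calculation finds a reaction energy of -48.8 kcal/mol between the separate, relaxed molecules of the two sides, in electronic energy at ωB97M-V/def2-TZVP//B3LYP-D3(BJ)/def2-SVP in the gas phase. The blind forecast of -62.0 kcal/mol for the reaction energy in electronic energy between the separate, relaxed molecules of the two sides at ωB97M-V/def2-TZVP//B3LYP-D3(BJ)/def2-SVP in the gas phase lies 13.2 kcal/mol under the calculated value.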